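Where between reactant and product does the transition state of this step lie, and how high is it?

The step as drawn is `CCO[C:1](=[CH2:4])[CH2:2][N:7]=[N+:6]=[N-:3]>>CCO[C:1]([CH2:4][N:3]=[N+:6]=[N-:7])=[CH2:2]`. As drawn, from left to right, this step is a [3,3]-sigmatropic shift of an allylic azide (Winstein rearrangement). The molecules on the two sides of this step are the same, though atoms have changed places: the step is degenerate.

Read the labels. C1 carries the ethoxy group and is the middle carbon of a three-carbon unit. On the left C1 is double-bonded to C4, while C2 bears the azide chain through N7, with N6 in the middle and N3 at its free end. On the right N3 is bound to C4, and N7 has become the free end. N3-C4 forms and N7-C2 breaks in the same step. C2-C1 rises to a double bond and C1-C4 drops to a single bond. Each of the two reacting carbons, C2 and C4, carries two hydrogens.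

How long are the two carbon-nitrogen contacts at the saddle point? The optimised structure has 2.04 Å for N3-C4 and 1.99 Å for N7-C2 at the transition state. The two ends of the path supply the reference values, an N7-C2 distance of 1.48 Å at the reactant end of the path and an N3-C4 distance of 1.47 Å at the product end of the path.

The charges are IAO charges and the bond orders are of Wiberg's kind, in the IAO basis, at B3LYP-D3(BJ)/def2-SVP. How far has each bond moved? The calculation has a bond order of 0.42 for N3-C4 at the transition state and a bond order of 0.46 for N7-C2. N3-C4 has covered 43% of the way to its product bond order, and N7-C2 has covered 52% of the way to its product bond order. The carbon frame shows a bond order of 1.35 for C2-C1 and a bond order of 1.38 for C1-C4. The azide chain, drawn with two double bonds on both sides, shows a bond order of 1.90 for N6-N3 and a bond order of 1.83 for N7-N6. The two forming and breaking bonds have made 48% of their change in bond order on average, and the saddle point is central. The path has a single stage.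

What do the reacting atoms carry? The nitrogen that attacks has -0.18 e on N3 at the reactant end of the path beside -0.27 e on N3 at the transition state. The carbon it attacks has -0.35 e on C4 at the reactant end of the path beside -0.23 e on C4 at the transition state.

How high is this point? Unless the sentence names something else, read every energy as electronic energy at ωB97X-D/def2-SVP on geometries from B3LYP-D3(BJ)/def2-SVP in the gas phase and every barrier as measured from the reactant at its lowest located minimum. The climb comes to a barrier that comes to 34.8 kcal/mol above the reactant at its lowest located minimum, in electronic energy at ωB97X-D/def2-SVP//B3LYP-D3(BJ)/def2-SVP in the gas phase. Where does the step end? It ends at a reaction energy of 0.0 kcal/mol between the reactant and the product, each at its lowest located minimum, in electronic energy at ωB97X-D/def2-SVP//B3LYP-D3(BJ)/def2-SVP in the gas phase.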